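At the reactant end of the path no bond has begun to change, and this case is best read there, from the two molecules as they are drawn, with the step written out in labelled form: `COC(=O)[N-:3]/[N+:7](C)=[N:4]/C.N#CC[CH:5]=[CH2:8]>>COC(=O)[N:3]1[N:7](C)[N:4](C)[C@@H:5](CC#N)[CH2:8]1`. The two reactants are the azimine `COC(=O)[N-:3]/[N+:7](C)=[N:4]/C` and the alkene `N#CC[CH:5]=[CH2:8]`, and the one product is `COC(=O)[N:3]1[N:7](C)[N:4](C)[C@@H:5](CC#N)[CH2:8]1`. The step drawn here, read from left to right, is a 1,3-dipolar cycloaddition of an azimine to an alkene.

The azimine is an open chain of three nitrogen atoms, with N7 in the middle and N3 and N4 at its ends. N3 carries the negative formal charge, N7 carries the positive one, and N4 is formally neutral. As drawn, N7 is joined to N3 by a single bond and to N4 by a double bond. The two ends of the chain bear different groups: a methoxycarbonyl group sits on N3, bonded through its carbonyl carbon, and a methyl group sits on N4. The central atom N7 bears a methyl group of its own.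

The alkene has its double bond between C5 and C8. C8 is a methylene end with no substituent. C5 carries one hydrogen and a cyanomethyl group, which places the cyano group on the carbon next to C5.

Two bonds form in this step, both between the two molecules. N4-C5 joins the chain end bearing the methyl group to the substituted carbon of the alkene. N3-C8 joins the chain end bearing the methoxycarbonyl group to the methylene end. No bond breaks outright. N4-N7 drops to a single bond, and C5-C8 drops to a single bond.

The product is a ring of five atoms, three nitrogens in a row and two carbons, and it runs N3, N7, N4, C5, C8 and back to N3. It carries no formal charge on any atom. N3 keeps its methoxycarbonyl group, N7 and N4 keep their methyl groups, and C5 keeps its cyanomethyl group and is drawn as a stereocentre. The methoxycarbonyl group and the cyano group appear unchanged on both sides of the arrow. The transition state of this step has the endo shape.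

At B3LYP-D3(BJ)/def2-SVP in the gas phase: electronic energies, counted from the complex of the two partners; a bond's progress is the share made of its change in Wiberg bond order between the path's two ends. 18.1 kcal/mol up to the saddle point, -24.6 kcal/mol from end to end of the path. The saddle point has N4-C5 at 2.20 Å (bond order 0.38) and N3-C8 at 2.00 Å (bond order 0.44). At the saddle point the two forming bonds have come 41% of their way on the mean; its class, 45 steps computed alike, has a median of 39%, with eight of ten from 35% to 41%: this step lies at the upper edge of that span, within a point of its end. Halved at the median of their reaction energies, -26.9 kcal/mol, these steps show a median of 38% at the saddle points of the more downhill half and of 40% in the other half: in this class the bonds have come less far at the saddle points of the more downhill steps; this step is of the less downhill half. Beside two other classes computed alike, from the most downhill on, each with its median reaction energy and the median of how far the bonds have come at its saddle points: 166 steps of the kind a 1,3-dipolar cycloaddition of a nitrile ylide to an alkene: -61.9 kcal/mol, 23%; this step's own class, 45 steps: -26.9 kcal/mol, 39%; 45 steps of the kind a loss of dihydrogen from a cyclohexa-1,4-diene to an arene: -3.4 kcal/mol, 47%. A next step of this step's class has 4 points to allow for around the class's median: eight of ten or more of its steps keep within that; less far the more downhill that next step is. At the more reliable ωB97M-V/def2-TZVP the median reaction energy for the 1,3-dipolar cycloaddition of a nitrile ylide to an alkene would be about -70 kcal/mol in place of -61.9 kcal/mol.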